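The bonds that have to change in `N[c:9]1[cH:3]o[c:6](O)[c:5]1N>>N[C:9]1=[C:5](N)[C:6]2(O)O[CH:3]21` are C6-C3, C6-C5, C5-C9 and C9-C3. Sorted by what happens to the bonds, this step stands with steps that start from one molecule, from a public data set, recomputed alike, in which likewise a carbon-carbon bond forms, an aromatic carbon-carbon bond becomes a double bond, two aromatic carbon-carbon bonds become single bonds and two aromatic carbon-oxygen bonds become single bonds. Membership goes by the changing bonds and by which of them share an atom, not by what else the molecule bears; the largest member has 10 non-hydrogen atoms.

The starting material is a furan, a five-membered ring of one oxygen and four carbons. C3 carries the one hydrogen on the ring, C9 and C5 each carry an amino group, and C6 carries a hydroxyl group. The ring oxygen links C6 to C3. As drawn, the double bonds of the furan are C6-C5 and C9-C3, with C5-C9 as the single bond between them. The one bond that forms is C6-C3, between the two carbons that flank the oxygen. C6-C5 drops to a single bond, C9-C3 drops to a single bond, and C5-C9 rises to a double bond. The product is a fused bicycle: a three-membered ring of C3, C6 and the oxygen shares the new C6-C3 bond with a four-membered carbon ring of C3, C6, C5 and C9. C6 now bears the hydroxyl group, the oxygen, C3 and C5, all by single bonds, and C3 bears its hydrogen, the oxygen, C6 and C9. C5 and C9 are the two doubly bonded carbons, each with its amino group.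

On geometries from B3LYP-D3(BJ)/def2-SVP throughout: electronic energies in the gas phase, with barriers from the minimum at the reactant end of the path. This step's barrier is 79.6 kcal/mol at B3LYP-D3(BJ)/def2-SVP and 77.1 kcal/mol at ωB97M-V/def2-TZVP: it moves by -2.5 kcal/mol. Over 61 steps of the class, computed alike, that change has a median of -2.3 kcal/mol; its middle eight tenths run from -3.2 kcal/mol to -1.2 kcal/mol: this step lies inside that span. For a next step of this class computed alike, add the class's median to its barrier at B3LYP-D3(BJ)/def2-SVP and allow 1.1 kcal/mol either way for the barrier at ωB97M-V/def2-TZVP: eight of ten or more of the counted steps lay inside. Taken as it is, this step's barrier at B3LYP-D3(BJ)/def2-SVP misses the one at ωB97M-V/def2-TZVP by 2.5 kcal/mol; once the median is added the distance is 0.2 kcal/mol (the sum: 77.3 kcal/mol): within the allowance. This step is itself among the 61 steps counted.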